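In the drawn step `n1c(c([c:8]c(OC[CH:4]=[CH2:9])c1Sc1c(Cl)c(Cl)ccc1)N1CCC2([C@H](N)CCC2)CC1)CO>>OCc1c(N2CCC3(CCC[C@H]3N)CC2)[c:8]2c(OC[CH:4][CH2:9]2)c(Sc2c(c(Cl)ccc2)Cl)n1`, the reacting atoms are C8, C9 and C4. C8 belongs to the pyridine ring, carries no substituent and is the radical centre. One ring neighbour of C8 bears the nitrogen of a piperidine ring, spiro-joined to an aminocyclopentane. The other ring neighbour bears the oxygen of the allyl ether. That oxygen carries a methylene group, and this group is bonded to C4. C4 bears one hydrogen and is double-bonded to C9, the terminal methylene carbon. Further round the pyridine ring stand the sulfur with its dichlorophenyl group and the hydroxymethyl group.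

In kind, the step is a closure of a six-membered ring by an aryl radical on an allyl group.

Which bonds change? C9-C8 forms, and no drawn bond breaks. C9-C4 becomes a single bond, and in the product C4 carries the unpaired electron. The new ring takes in the ether oxygen, its methylene group and the pyridine carbon bearing that oxygen.

How long are the two bonds at the saddle point? The saddle point shows C9-C8 at 2.27 Å in the transition structure and a C9-C4 distance of 1.35 Å in the transition state.

And on either side of it? The reactant has C9-C4 at 1.32 Å at the reactant end. The product has C9-C8 of length 1.51 Å at the path's product end and a C9-C4 distance of 1.48 Å at the product end of the path.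

How large is the barrier, and where does the step finish? For the energies, numbers mean gas-phase free energy (low modes after Grimme, at 298 K and 1 atm), counted from the minimum at the start of the path. OrbMol v2 (a neural network potential) produced energies and structures.

In the calculation, the closure faces a 9.7 kcal/mol barrier. The same calculation assigns the step a -34.5 kcal/mol reaction energy, between the path's two minima. The path started from a single starting conformer. The potential was built to copy ωB97M-V with def2-TZVPD.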